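We begin at the reactant end of the path, with every bond of the nitrile imine as drawn on the left of this scheme: `C[Si](C)(C)C/[C:10](=[CH:6]/[N-:5][N+:2]#[C:9]C)[CH3:1]>>C[Si](C)(C)C[C:10](/[CH:6]=[N:5]\[N:2]=[CH:9]\C)=[CH2:1]`. The step drawn here, read from left to right, is a [1,6] shift of hydrogen from a methyl group, cis to the dipole on the far carbon of the vinyl group, to the nitrile carbon of an N-vinyl nitrile imine, giving an azine. This shift is one of two rival steps of this nitrile imine, and this calculation does not show it to beat the other, ring closure to a 4H-pyrazole.

As a synthetic chemist I read the left side atom by atom. The nitrile carbon C9 carries a methyl group and a triple bond to N2, which bears the formal plus charge. N5 bears the formal minus charge and links N2 to the vinyl carbon C6. The other vinyl carbon, C10, carries a trimethylsilylmethyl group and the methyl carbon C1, and one of the hydrogens on C1 is H1. No bond on the trimethylsilylmethyl group is drawn as changing.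

Now the right side. The former H1 sits on C9, so H1-C1 breaks and H1-C9 forms. The drawing moves the multiple bonds as well: C1-C10 rises to a double bond, C6-N5 rises to a double bond, C10-C6 drops to a single bond, and the triple bond N2-C9 becomes a double bond. C1 is now a methylene end on C10, and the formal charges on N2 and N5 are gone. Count along the chain from C1 through C10, C6, N5 and N2 to C9: that makes six atoms, so H1 crosses from one end of the chain to the other.

What follows is electronic energy at B3LYP-D3(BJ)/def2-SVP in the gas phase, with each barrier counted from the minimum at the reactant end of the path, wherever nothing else is named. By bond order is meant the Wiberg bond order in the IAO basis, by charge the IAO charge.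

Look at H1 and its two partners, C1 and C9. 8% of the way along the stretch of the path in which the bonds change, the electronic energy at B3LYP-D3(BJ)/def2-SVP in the gas phase lies 8.5 kcal/mol above the minimum at the reactant end of the path; H1-C9 measures 1.95 Å (bond order 0.06), H1-C1 measures 1.11 Å (0.88).

Where does the transition state lie? The transition state lies at 52% of the stretch of the path in which the bonds change.

How high is it? The calculation gives an 18.5 kcal/mol barrier at B3LYP-D3(BJ)/def2-SVP in the gas phase, in electronic energy, above the minimum at the reactant end of the path. Beside it stands a 20.9 kcal/mol barrier at ωB97M-V/def2-TZVP//B3LYP-D3(BJ)/def2-SVP in the gas phase, in electronic energy, above the minimum at the reactant end of the path.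

How far have the changing bonds come at the transition state? At the transition state the two forming and breaking bonds stand, on average, at 46% of their change in bond order; under 40% counts as early and over 60% as late, so it is central; the per cent of the stretch measures something else, the place on the way. The path runs in one stage.

On the other side of the barrier, watch H1, C1 and C9 again. 94% of the way along the stretch of the path in which the bonds change, the electronic energy at B3LYP-D3(BJ)/def2-SVP in the gas phase lies 2.2 kcal/mol above the minimum at the reactant end of the path; H1-C9 measures 1.10 Å (bond order 0.86), H1-C1 measures 1.97 Å (0.05).

The path goes on beyond the point at 94% of that stretch: the energy there is still 25.2 kcal/mol above the minimum at the product end of the path. The calculation finds a reaction energy of -23.0 kcal/mol at B3LYP-D3(BJ)/def2-SVP in the gas phase, in electronic energy, between the minima at the two ends of the path.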